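What barrier and what reaction energy do three levels of theory give for the step `FC(F)(F)/[CH:4]=[CH:3]/[CH:9]=[CH2:6].O=C1OCC[C:2]1=[CH2:7]>>O=C1OCC[C@:2]12[C@H:4](C(F)(F)F)[CH:3]=[CH:9][CH2:6][CH2:7]2`, with the saddle point and the minima on both sides optimised at a single level?

Two bonds have to be made: C6-C7 forms between the two methylene ends, and C4-C2 forms between the carbon that bears the trifluoromethyl group and the ring carbon next to the carbonyl group. No bond breaks outright. C6-C9 drops to a single bond, C3-C4 drops to a single bond and C7-C2 drops to a single bond, while C9-C3 rises to a double bond. In the product as drawn, C2 belongs to two rings: the five-membered ring of the cyclic ester and a new six-membered ring of C2, C4, C3, C9, C6 and C7.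

The step drawn here, read from left to right, is a Diels-Alder reaction.

The saddle point and the minima on both sides were optimised at B3LYP-D3(BJ)/def2-SVP. At the saddle point the reacting atoms form a ring of six atoms, and the shape is endo.

Three questions stay open. How high is the saddle point above the separated molecules at the geometry's own level? What do the two other levels give on those structures? How far does each of their barriers stand from the first?

The energies start at home. Here the level is B3LYP-D3(BJ)/def2-SVP in the gas phase, energies are told in electronic energy and a barrier is measured from the separated molecules, save where something else is named. For the climb to the saddle point, the calculation gives a barrier that comes to 11.2 kcal/mol in electronic energy above the separated molecules at B3LYP-D3(BJ)/def2-SVP in the gas phase. The step as a whole has a reaction energy of -44.5 kcal/mol in electronic energy between the separate, relaxed molecules of the two sides at B3LYP-D3(BJ)/def2-SVP in the gas phase.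

Take next the first of the two other levels, on the same structures. This single point yields a barrier that comes to 18.9 kcal/mol in electronic energy above the separated molecules at M06-2X/def2-TZVP//B3LYP-D3(BJ)/def2-SVP in the gas phase. For the whole step it yields a reaction energy of -41.8 kcal/mol in electronic energy between the separate, relaxed molecules of the two sides at M06-2X/def2-TZVP//B3LYP-D3(BJ)/def2-SVP in the gas phase. What is the shift against the geometry's own level? In electronic energy in the gas phase, the change from B3LYP-D3(BJ)/def2-SVP to M06-2X/def2-TZVP//B3LYP-D3(BJ)/def2-SVP raises the barrier, counted from the separated molecules, by 7.7 kcal/mol.

The remaining single point stands on those same structures. Here the saddle point comes out with a barrier that comes to 15.4 kcal/mol in electronic energy above the separated molecules at ωB97X-D/def2-SVP//B3LYP-D3(BJ)/def2-SVP in the gas phase. The whole step comes out with a reaction energy of -52.0 kcal/mol in electronic energy between the separate, relaxed molecules of the two sides at ωB97X-D/def2-SVP//B3LYP-D3(BJ)/def2-SVP in the gas phase. And the shift for this last single point? In electronic energy in the gas phase, the change from B3LYP-D3(BJ)/def2-SVP to ωB97X-D/def2-SVP//B3LYP-D3(BJ)/def2-SVP raises the barrier, counted from the separated molecules, by 4.2 kcal/mol.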